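How does this azide add to that ketone, and how high is the barrier?

Good question, and the drawing is the place to start. The reaction as drawn is `COC[N:4]=[N+:6]=[N-:5].C=CC(=O)[CH:8]=[CH2:2]>>C=CC(=O)[C@H:8]1[N:4](COC)[N:6]=[N:5][CH2:2]1`. Take the azide. N4 is the nitrogen that carries the methoxymethyl group, N6 is the central nitrogen with the formal positive charge, and N5 is the terminal nitrogen with the formal negative charge. Now the ketone. C8 sits directly on the carbonyl carbon, and C2 is the methylene end of the same double bond. C8 bears the carbonyl group and one hydrogen, while C2 carries two hydrogens. The carbonyl carbon also carries a second vinyl group, and that group stays as it is in the drawn product.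

As drawn, from left to right, this step is a 1,3-dipolar cycloaddition of an azide to an alkene.

Compare the two sides of the drawing and you can name the bonds. Two bonds form: N4-C8 and N5-C2. The new ring in the product has five atoms: C8, N4, N6, N5 and C2. N4-N6 drops to a single bond, and C8-C2 drops to a single bond as well. In the product, N4 carries the methoxymethyl group, N6 and C8, and C8 carries the carbonyl group, N4 and C2.

Now for the numbers, and a word on their conventions. The setting, unless another is named: electronic energy, B3LYP-D3(BJ)/def2-SVP, the gas phase, with a barrier measured from the complex of the two partners. In the same way, the bond orders are of Wiberg's kind, in the IAO basis. The path runs in one stage.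

Keep your eye on the pairs N4 and C8, and N5 and C2. How long are N4-C8 and N5-C2 at a point on the climb? 26% into the stretch of the path in which the bonds change, the electronic energy at B3LYP-D3(BJ)/def2-SVP in the gas phase stands at 13.7 kcal/mol above the complex of the two partners; N4-C8 is 2.38 Å long (bond order 0.13), N5-C2 is 2.25 Å long (0.20).

Where does the transition state lie? The transition state lies at 48% of the stretch of the path in which the bonds change.

How high is that saddle point? The calculation gives a 17.7 kcal/mol barrier above the complex of the two partners, in electronic energy at B3LYP-D3(BJ)/def2-SVP in the gas phase, and beside it stands a 22.7 kcal/mol barrier above the complex of the two partners, in electronic energy at ωB97M-V/def2-TZVP//B3LYP-D3(BJ)/def2-SVP in the gas phase.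

How far have the bond changes come at that saddle point? Judged by how far the bond changes have come at the transition state, 39% on average (under 40% early, over 60% late), the transition state is early; the per cent of the stretch says where it lies on the way, which is another measure.

Now turn back to N4-C8 and N5-C2, on the other side of the saddle point. 74% into the stretch of the path in which the bonds change, the electronic energy at B3LYP-D3(BJ)/def2-SVP in the gas phase stands at 8.8 kcal/mol above the complex of the two partners; N4-C8 is 1.95 Å long (bond order 0.60), N5-C2 is 1.62 Å long (0.85). The path goes on beyond the point at 74% of that stretch: the energy there is still 25.0 kcal/mol above the minimum at the product end of the path. The step has a reaction energy that comes to -16.2 kcal/mol between the minima at the two ends of the path, in electronic energy at B3LYP-D3(BJ)/def2-SVP in the gas phase.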